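`c1ccc([N-:9][N+:6]#[CH:1])cc1.CCO[C:5]#[CH:8]`

The ring in which the bonds change counts five atoms at the saddle point, C1, N6, N9, C8 and C5, and they come from two molecules: `c1ccc([N-:9][N+:6]#[CH:1])cc1.CCO[C:5]#[CH:8]>>CCO[c:5]1[cH:1][n:6][n:9](-c2ccccc2)[cH:8]1`.

What does each molecule bring to that ring? The first brings three atoms in a row: C1 carries one hydrogen and is joined to N6 by a triple bond, N6 bears a formal positive charge, and N9, with a formal negative charge, carries the phenyl ring. The second brings the two carbons of its triple bond: C5 carries the ethoxy group through its oxygen, and C8 carries one hydrogen.

Which bonds are new? Two bonds form, C1-C5 and N9-C8. The drawn product is a five-membered ring with the ethoxy group on C5 and the phenyl ring on N9.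

As drawn, from left to right, this step is a 1,3-dipolar cycloaddition of a nitrile imine to an alkyne.

Where do the structures behind the energies come from? The saddle point and the minima on both sides were optimised at B3LYP-D3(BJ)/def2-SVP in the gas phase, and each of the other levels is a single point on those geometries. Three questions stay open. What does going to each other level do to the barrier? How high is the barrier at each level? And what reaction energy does each level give?

The setting, unless another is named: electronic energy, B3LYP-D3(BJ)/def2-SVP, the gas phase, with a barrier measured from the complex of the two partners.

Start with a change of basis set alone. What does B3LYP-D3(BJ)/6-31G(d) do to the barrier of this saddle point? From B3LYP-D3(BJ)/def2-SVP to B3LYP-D3(BJ)/6-31G(d)//B3LYP-D3(BJ)/def2-SVP the barrier, counted from the complex of the two partners, falls by 1.2 kcal/mol; both barriers are in electronic energy in the gas phase.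

Next comes a change of functional on the same basis set. What does PBE0-D3(BJ)/def2-SVP do? From B3LYP-D3(BJ)/def2-SVP to PBE0-D3(BJ)/def2-SVP//B3LYP-D3(BJ)/def2-SVP the barrier, counted from the complex of the two partners, moves by 0.6 kcal/mol: the two values count as about the same; both barriers are in electronic energy in the gas phase.

The remaining level differs from the geometry's own in functional and in basis set alike. What does ωB97M-V/def2-TZVP do? From B3LYP-D3(BJ)/def2-SVP to ωB97M-V/def2-TZVP//B3LYP-D3(BJ)/def2-SVP the barrier, counted from the complex of the two partners, rises by 1.9 kcal/mol; both barriers are in electronic energy in the gas phase.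

How high, then, is the barrier itself at each of these levels, taken in the same order with the geometry's own level at the head? With the saddle point and the minima on both sides kept as optimised at B3LYP-D3(BJ)/def2-SVP, the barrier in electronic energy above the complex of the two partners in the gas phase comes to 10.5 kcal/mol at B3LYP-D3(BJ)/def2-SVP, 9.3 kcal/mol at B3LYP-D3(BJ)/6-31G(d), 9.9 kcal/mol at PBE0-D3(BJ)/def2-SVP and 12.4 kcal/mol at ωB97M-V/def2-TZVP.

Now the reaction energies, in the same order of levels. The series opens with a reaction energy of -106.2 kcal/mol in electronic energy between the minima at the two ends of the path at B3LYP-D3(BJ)/def2-SVP in the gas phase. Next comes a reaction energy of -107.3 kcal/mol in electronic energy between the minima at the two ends of the path at B3LYP-D3(BJ)/6-31G(d)//B3LYP-D3(BJ)/def2-SVP in the gas phase. Then stands a reaction energy of -117.0 kcal/mol in electronic energy between the minima at the two ends of the path at PBE0-D3(BJ)/def2-SVP//B3LYP-D3(BJ)/def2-SVP in the gas phase. The series closes with a reaction energy of -109.5 kcal/mol in electronic energy between the minima at the two ends of the path at ωB97M-V/def2-TZVP//B3LYP-D3(BJ)/def2-SVP in the gas phase.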